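What has to change in `C[C@:9]1([C:4]#[CH:7])[NH:5][CH2:6]1>>C[C:9]1=[C:4]=[CH:7][CH2:6][NH:5]1`, and what do I allow for on its barrier?

Start with the bonds that have to be made and broken: C6-C7 has to form, and C9-C6 has to break. Steps of two public data sets, computed anew, with the same pattern of forming, breaking and order-changing bonds between the same elements make up its class.

Look at the reactant, `C[C@:9]1([C:4]#[CH:7])[NH:5][CH2:6]1`. It is an aziridine, a ring of three atoms: C9, N5 and C6. N5 carries one hydrogen and no other group. C6 is a methylene carbon. C9 is the quaternary ring carbon and a stereocentre as drawn; besides its two ring bonds it bears a methyl group and an ethynyl group. That ethynyl group is attached through C4, and its terminal carbon is C7, which carries one hydrogen. C4 and C7 share the triple bond, and the methyl group on C9 takes part in none of the bonds that change.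

Now walk through the change at each reacting atom. C6 keeps N5 and its two hydrogens. Its bond to C9 is the one that goes: C9-C6 breaks, and the small ring is open on that side. C6 then takes C7 as its new partner: C6-C7 forms. The triple bond C4-C7 drops to a double bond.

The product is `C[C:9]1=[C:4]=[CH:7][CH2:6][NH:5]1`. New in it is a ring of five atoms, closed by C6-C7, which holds an allene unit: C4 bears two double bonds, one to C9 and one to C7, and no hydrogen, C9 bears the methyl group and N5, and C7 bears one hydrogen and C6.

Counted from the minimum at the reactant end of the path: electronic energies, gas phase, geometries from B3LYP-D3(BJ)/def2-SVP throughout. This step's barrier reads 74.7 kcal/mol at B3LYP/def2-SVP and 73.7 kcal/mol at B3LYP-D3(BJ)/def2-SVP, a move by -1.0 kcal/mol. Eight of ten of the 32 steps of its class computed alike show a move between -1.7 kcal/mol and -0.5 kcal/mol, with a median of -0.9 kcal/mol: this step lies inside that span. For a next step of this class computed alike: add the class's median to the barrier at B3LYP/def2-SVP and allow for 0.8 kcal/mol: in eight of ten or more of these steps the sum lay that near the barrier at B3LYP-D3(BJ)/def2-SVP. For this step the sum is 73.8 kcal/mol and the barrier at B3LYP-D3(BJ)/def2-SVP 73.7 kcal/mol: 0.1 kcal/mol apart, within the allowance; with nothing added the two barriers lie 1.0 kcal/mol apart; this step is one of the 32 steps counted.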